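Let us put on the board what the forecaster could see, and what it could not. It had the two drawings, the list of bonds that change, and the question; it had no number from any calculation. The reactant is `C=[C:9]=[CH:3][CH:2](C)[C:7](C)=O` and the product is `C=[C:9]([C:7](C)=O)/[CH:3]=[CH:2]/C`. In the reactant the acetyl carbon C7 is bonded to C2, which also bears a methyl group and is bonded to C3. C3 is doubly bonded to C9, and C9 carries a second double bond to a terminal methylene carbon. In the product C7 is bonded to C9. Between the two drawings C7-C2 breaks and C7-C9 forms. Alongside, C9-C3 drops to a single bond and C3-C2 rises to a double bond. The four reacting atoms C2, C3, C9 and C7 make a ring of four at the saddle point.

Now the forecast. The forecaster pictured the acetyl carbon bridging between its old anchor and its new one. It reasoned that a bridging group of this kind would force both partial bonds to be stretched. It expected the breaking bond to be stretched beyond a normal single bond. The forecaster thought the forming bond would be the longer of the two, since the approach to the middle carbon of the cumulated unit should be oblique. For the barrier, the forecaster argued that the four-membered arrangement would be costly and that the orbitals should give the shift no easy overlap. It thought the carbonyl oxygen and the methyl group on C2 could give some electronic help. Weighing the two, it guessed its barrier. On where the saddle point would sit between the two sides, the forecaster judged it to be central.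

We turn to the geometry. At the saddle point the calculation gives 1.97 Å for C7-C2 and 1.91 Å for C7-C9 at the transition state. The guess that the forming bond would be the longer of the two does not hold. Before we speak of bond orders we fix the terms: charges are IAO charges and bond orders are Wiberg bond orders in the IAO basis, at B3LYP-D3(BJ)/def2-SVP on the data set's geometries. For the two bonds to C7 the calculation gives a C7-C2 bond order of 0.49 at the transition state and a C7-C9 bond order of 0.50. On how far each has come: C7-C2 has made 49% of its change in bond order, and C7-C9 has made 52% of its change in bond order. The two bonds of the carbon chain show a C9-C3 bond order of 1.57 and a C3-C2 bond order of 1.27. On the three carbons at the ends of the changing bonds the calculation finds a charge of 0.33 e on C7, a charge of -0.04 e on C9 and a charge of -0.11 e on C2.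

How high is the saddle point? A word on convention comes before that: barriers are counted from the reactant as the data set optimised it on its own; unless something else is named they are given in electronic energy, in the gas phase, at B3LYP-D3/TZVP. Bond orders and charges are ours, at B3LYP-D3(BJ)/def2-SVP on the geometries of the RGD1 data set; the energies are that set's own, at B3LYP-D3/TZVP; the set assigned the saddle point to this reaction with a trained classifier, and it reports no path followed from it at a DFT level. The data set lists this step in the opposite direction: the side told here as the reactant is the one that it lists as the product, and the barrier told here is counted from the data set's own energies of the saddle point and of that side. The calculation gives a barrier of 67.0 kcal/mol in electronic energy at B3LYP-D3/TZVP in the gas phase (above the reactant as the data set optimised it on its own). Between the two sides it gives a -13.1 kcal/mol reaction energy in electronic energy at B3LYP-D3/TZVP in the gas phase (between the molecules of the two sides, each as the data set optimised it on its own). For the way back we have a reverse barrier in electronic energy at B3LYP-D3/TZVP in the gas phase (above the product as the data set optimised it on its own) that comes to 80.1 kcal/mol.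

Now we go down the board item by item. On the breaking bond: the blind forecast of 2.12 Å for C7-C2 at the transition state came out 0.15 Å too long, which counts as a hit. On the forming bond: the forecast of 2.30 Å for C7-C9 came out 0.39 Å too long. On the position of the saddle point: the blind forecast that the transition state would be central holds: the transition state is central. On the barrier: the blind forecast of 38.0 kcal/mol for the barrier in electronic energy at B3LYP-D3/TZVP in the gas phase (above the reactant as the data set optimised it on its own) came out 29.0 kcal/mol too low.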